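In `Br[C:3]#[N+:5][O-:2].COC[C:8]#[N:1]>>COC[c:8]1[o:2][n:5][c:3](Br)[n:1]1` the bonds that have to be made are C3-N1 and O2-C8. What has to be broken? Read the drawing with care, and you find that no bond disappears outright: C3-N5 and N1-C8 are drawn triple on the left and stay on as bonds of the new ring, and N5-O2 stays in that ring as well. Follow the atoms around and you walk from C8 to O2, N5, C3, N1 and back to C8, a ring of five atoms. The bromine stays on C3 and the methoxymethyl group stays on C8. On the left, N5 carries a formal plus charge and O2 a formal minus charge; on the right, those charges are gone. The step drawn here, read from left to right, is a 1,3-dipolar cycloaddition of a nitrile oxide to a cyano group.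

Our question for today is what we mean when we say "the barrier". How high is it? And how far does the figure move when you keep the structures and change the way the energy is calculated? Before any figure, you need the convention. Unless something else is named, barriers are counted from the separated molecules and given in electronic energy, in the gas phase, at ωB97M-V/def2-TZVP//B3LYP-D3(BJ)/def2-SVP.

So how high is it? In the calculation, the saddle point carries a 10.5 kcal/mol barrier in electronic energy above the separated molecules at ωB97M-V/def2-TZVP//B3LYP-D3(BJ)/def2-SVP in the gas phase.

Now keep the very same geometries and change only the level. What do you get? The barrier in electronic energy above the separated molecules in the gas phase, always with the saddle point and the minima on both sides as optimised at B3LYP-D3(BJ)/def2-SVP, comes to 7.4 kcal/mol at B3LYP-D3(BJ)/def2-SVP, 13.8 kcal/mol at M06-2X/def2-TZVP, 8.8 kcal/mol at PBE0-D3(BJ)/def2-TZVP, 11.4 kcal/mol at ωB97X-D/def2-SVP and 10.5 kcal/mol at ωB97M-V/def2-TZVP. How does each one compare with the level that supplied those geometries? Take them one at a time. With B3LYP-D3(BJ)/def2-SVP as the reference, M06-2X/def2-TZVP//B3LYP-D3(BJ)/def2-SVP gives a barrier, counted from the separated molecules, that is 6.4 kcal/mol higher, in electronic energy in the gas phase. Next, with B3LYP-D3(BJ)/def2-SVP as the reference, PBE0-D3(BJ)/def2-TZVP//B3LYP-D3(BJ)/def2-SVP gives a barrier, counted from the separated molecules, that is 1.4 kcal/mol higher, in electronic energy in the gas phase. Then, with B3LYP-D3(BJ)/def2-SVP as the reference, ωB97X-D/def2-SVP//B3LYP-D3(BJ)/def2-SVP gives a barrier, counted from the separated molecules, that is 4.0 kcal/mol higher, in electronic energy in the gas phase.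

Where does the step lead? The path ends with a -58.9 kcal/mol reaction energy in electronic energy between the minima at the two ends of the path at ωB97M-V/def2-TZVP//B3LYP-D3(BJ)/def2-SVP in the gas phase. You also have a -52.7 kcal/mol reaction energy in electronic energy between the minima at the two ends of the path at B3LYP-D3(BJ)/def2-SVP in the gas phase.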